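I start with what is drawn. The reactant is `C/[C:5](=[N:4]/O)[C:6](=[O:1])[NH2:9]`. C5 carries a methyl group, a double bond to N4 and a single bond to C6. N4 bears a hydroxyl group. C6 is a carbonyl carbon, double-bonded to O1, and it holds the amino nitrogen N9. So an oxime sits right beside a primary amide.

Now the product, `C[C:5]([N:4](O)[NH2:9])=[C:6]=[O:1]`. N9 has left C6 and sits on N4. I commit to that: C6-N9 breaks, N9-N4 forms. C5-N4 drops to a single bond. C6-C5 rises to a double bond. That leaves C6 with two double bonds, one to C5 and one to O1. The amino group has simply moved across.

What does the saddle point look like? Four of the labelled atoms, N9, C6, C5 and N4, form a ring there. O1 lies outside that ring, attached to C6.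

The geometries come next. The saddle point and the minima on both sides were optimised at B3LYP-D3(BJ)/def2-SVP. The other levels are single points on those structures.

My questions are these. How high is the barrier at the geometry's own level? What do the other levels give for the same climb? How far does the number differ from level to level?

I fix the convention: unless something else is named, an energy here is an electronic energy at B3LYP-D3(BJ)/def2-SVP in the gas phase, and a barrier is counted from the minimum at the reactant end of the path.

Now the barriers. In the calculation, the barrier in electronic energy above the minimum at the reactant end of the path in the gas phase, always with the saddle point and the minima on both sides as optimised at B3LYP-D3(BJ)/def2-SVP, comes to 89.2 kcal/mol at B3LYP-D3(BJ)/def2-SVP, 89.1 kcal/mol at B3LYP/def2-SVP and 93.1 kcal/mol at M06-2X/def2-TZVP.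

Then the reaction energies. The geometry's own level yields a reaction energy in electronic energy between the minima at the two ends of the path at B3LYP-D3(BJ)/def2-SVP in the gas phase that comes to 57.3 kcal/mol. Leaving out the dispersion term yields a reaction energy in electronic energy between the minima at the two ends of the path at B3LYP/def2-SVP//B3LYP-D3(BJ)/def2-SVP in the gas phase that comes to 57.2 kcal/mol. The remaining level has a reaction energy in electronic energy between the minima at the two ends of the path at M06-2X/def2-TZVP//B3LYP-D3(BJ)/def2-SVP in the gas phase that comes to 54.7 kcal/mol.

Now the shifts of the barrier. For the dispersion term, at B3LYP-D3(BJ)/def2-SVP, in electronic energy, the D3(BJ) dispersion term moves the barrier, counted from the minimum at the reactant end of the path, by 0.1 kcal/mol, which counts as about the same. For the remaining level, going from B3LYP-D3(BJ)/def2-SVP to M06-2X/def2-TZVP//B3LYP-D3(BJ)/def2-SVP, in electronic energy in the gas phase, raises the barrier, counted from the minimum at the reactant end of the path, by 3.9 kcal/mol.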